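The bonds to be made and broken are read off the drawn reaction by their atom labels: `CC(C)(C(F)(F)F)[C:3]#[CH:5].C1CO[BH:2]O1>>CC(C)(C(F)(F)F)/[CH:3]=[CH:5]/[B:2]1OCCO1`. As drawn, from left to right, this step is a hydroboration of an alkyne by a free monomeric borane, boron and hydrogen adding to one side over four centres. The alkyne `[CH:5]#[C:3]C(C)(C)C(F)(F)F` has a terminal carbon, C5, which bears one hydrogen; its internal carbon, C3, bears a quaternary carbon that carries two methyl groups and a trifluoromethyl group. The borane `[BH:2]1OCCO1` is a five-membered ring of B2, two oxygen atoms and two methylene carbons, and B2 bears H2 as its one substituent outside the ring. The new C5-B2 bond joins boron to the terminal carbon of the alkyne, the new C3-H2 bond puts H2 on the internal carbon, and B2-H2 breaks. The product `CC(C)(/[CH:3]=[CH:5]/[B:2]1OCCO1)C(F)(F)F` is an alkene: C5-C3, a triple bond in the alkyne, is a double bond here, C5 now bears the boron ring beside its hydrogen, and C3 bears the former H2 beside the quaternary carbon. In this class two molecules meet at the saddle point; level, geometries and harmonic frequencies: B3LYP-D3(BJ)/def2-SVP, gas phase; both barriers count from the separated molecules. No vibration is ever at rest; what all of them keep at absolute zero is the zero-point energy, and its change enters the barrier. For this step the calculation gives 31.4 kcal/mol in electronic energy and 31.2 kcal/mol with zero-point energy: its correction is -0.2 kcal/mol. 76 of this class's steps give a median correction of +1.8 kcal/mol; their middle four fifths span +0.1 kcal/mol to +2.2 kcal/mol; the step told here lies under that range. Adding 1.8 kcal/mol to the electronic barrier of each of these steps gave the one with zero-point energy to within 1.7 kcal/mol in at least four cases in five: the margin to keep. This step's own sum, 33.2 kcal/mol, misses the computed 31.2 kcal/mol by 2.0 kcal/mol: outside the margin.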